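`C[C:6](=[O:5])[C:1](c1ccco1)=[C:9]=[O:7].C[C:3](C(F)(F)F)=[O:4]`

What does changing the group on C1 from 2-furyl to cyanomethyl do to the barrier of this ring closure?

Let us take it slowly and start with what the drawings show. In `C[C:6](=[O:5])[C:1](=[C:9]=[O:7])c1ccco1` the 2-furyl group sits on C1, and in `C[C:6](=[O:5])[C:1](=[C:9]=[O:7])CC#N` the cyanomethyl group sits on the same atom. Both ketenes meet the same ketone, `C[C:3](=[O:4])C(F)(F)F`, which carries its methyl and trifluoromethyl groups on C3. Two bonds form, O5-C3 and C9-O4. C6-O5 and C3-O4 drop to single bonds, while C6-C1 rises to a double bond and C1-C9 drops to a single bond. The varied group stands on C1, the atom shared by these last two bonds, right next to C9. The product `CC1=C(c2ccco2)C(=O)O[C@](C)(C(F)(F)F)O1` holds a six-membered ring.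

From the structures the forecaster reasoned that the 2-furyl group would donate into the ketene and stabilize it in the reactant. It reasoned that the ring would also stand in the way of the approaching ketone. The forecaster expected the cyanomethyl group to pull electron density inductively and leave C9 more electrophilic. The forecaster concluded that the cyanomethyl member would have the lower barrier. The forecaster argued that the shared trifluoromethyl ketone should limit the gap.

Barriers are counted from the separated molecules; unless something else is named they are given in electronic energy, in the gas phase, at ωB97M-V/def2-TZVP//B3LYP-D3(BJ)/def2-SVP. The blind forecast that the cyanomethyl member would have the lower barrier does not hold: the barrier in electronic energy above the separated molecules at ωB97M-V/def2-TZVP//B3LYP-D3(BJ)/def2-SVP in the gas phase for the cyanomethyl member, 5.3 kcal/mol, is higher than that for the 2-furyl member, 4.0 kcal/mol. On the size of the gap, the blind forecast of 2.0 kcal/mol for the gap by which the cyanomethyl member would lie below the other, both barriers taken in electronic energy above the separated molecules at ωB97M-V/def2-TZVP//B3LYP-D3(BJ)/def2-SVP in the gas phase, came out 3.3 kcal/mol too large. In the calculation, the barrier in electronic energy above the separated molecules at ωB97M-V/def2-TZVP//B3LYP-D3(BJ)/def2-SVP in the gas phase of the 2-furyl member lies 1.3 kcal/mol below that of the cyanomethyl member.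

Now look at each transition state, one forming bond at a time. The bond orders are of Wiberg's kind, in the IAO basis, at B3LYP-D3(BJ)/def2-SVP. C9 is the neighbour of the changed atom C1, and the bond to ask about next is C9-O4. In the calculation, the share of its change in bond order that C9-O4 has made at the transition state of the cyanomethyl member, 19%, and that at the transition state of the 2-furyl member, 20%, are about the same. The optimised structures have C9-O4 measuring 2.11 Å at the transition state of the cyanomethyl member and C9-O4 measuring 2.08 Å at the transition state of the 2-furyl member.

Next comes O5-C3, reaching from the acyl oxygen to the ketone carbon. The share of its change in bond order that O5-C3 has made at the transition state of the 2-furyl member, 22%, is larger than that at the transition state of the cyanomethyl member, 16%. O5-C3 at the transition state of the cyanomethyl member, 2.17 Å, is longer than that bond at the transition state of the 2-furyl member, 2.09 Å.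

Now each member on its own. Within the cyanomethyl member, O5-C3 at the transition state of the cyanomethyl member, 2.17 Å, is longer than C9-O4, 2.11 Å, and at the transition state of the cyanomethyl member, C9-O4 and O5-C3 are about equally far along. Within the 2-furyl member, O5-C3 at the transition state of the 2-furyl member, 2.09 Å, and C9-O4, 2.08 Å, are about the same, and O5-C3 and C9-O4 are about equally far along at the transition state of the 2-furyl member. The transition state is early in both members.

At the end of the step, the reaction energy in electronic energy between the separate, relaxed molecules of the two sides at ωB97M-V/def2-TZVP//B3LYP-D3(BJ)/def2-SVP in the gas phase for the 2-furyl member, -31.8 kcal/mol, is higher than that for the cyanomethyl member, -33.3 kcal/mol.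

How does the barrier go with the O5-C3 distance at the transition state in this pair?

In this pair the lower barrier in electronic energy above the separated molecules at ωB97M-V/def2-TZVP//B3LYP-D3(BJ)/def2-SVP in the gas phase goes with the shorter O5-C3 distance at the transition state.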